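The groups around the reacting atoms can be read straight off the drawing: `C[C@@H:1]1[O:6][C:8](=O)[CH2:5][CH:2]=[C:7]1c1ccc(Br)cc1>>C/[CH:1]=[C:7](/c1ccc(Br)cc1)[CH:2]=[CH2:5].O=[C:8]=[O:6]`. The starting material, `C[C@@H:1]1[O:6][C:8](=O)[CH2:5][CH:2]=[C:7]1c1ccc(Br)cc1`, is a lactone, and its ring has six members: C1, O6, C8, C5, C2 and C7. C1 is the stereocentre: it carries a methyl group and one hydrogen and is bonded to the ring oxygen O6. O6 is joined to C8, the carbonyl carbon of the ester group. C8 is joined to C5, a methylene carbon, and C5 is joined to C2, which carries one hydrogen. C2 is doubly bonded to C7, and C7 carries the para-bromophenyl group and closes the ring back to C1.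

Two ring bonds break in this step: C5-C8 and C1-O6. This cuts C8 out of the ring with both of its oxygens, and that piece leaves as carbon dioxide, `O=[C:8]=[O:6]`. O6-C8 rises to a double bond, and C8 keeps its carbonyl oxygen. The four carbons left behind, C1, C7, C2 and C5, open into a chain. C7-C1 rises to a double bond, C5-C2 rises to a double bond, and C2-C7 drops to a single bond. The ring of the drawing holds one carbon-carbon double bond, and the product `[CH2:5]=[CH:2]/[C:7](=[CH:1]\C)c1ccc(Br)cc1` is a diene with two. Its one end is the methylene carbon C5, its other end is C1 with the methyl group, and the para-bromophenyl group stays on C7. No stereocentre remains at C1. No bond to the methyl group or to the bromine changes.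

How high is the barrier for this loss of carbon dioxide?

Energies are electronic, at B3LYP-D3(BJ)/def2-SVP; the barrier is counted from the minimum at the reactant end of the path; each number in a solvent rests on single points at the gas-phase geometries and is set against the gas phase; 0.5 kcal/mol or less counts as about the same. For the lactone opening to the diene and carbon dioxide, the calculation gives a barrier of 44.7 kcal/mol in the gas phase. With the conductor-like model, acetonitrile lowers the barrier by 1.7 kcal/mol; toluene lowers it by 0.8 kcal/mol. With SMD, acetonitrile lowers the barrier by 1.4 kcal/mol; toluene lowers it by 0.6 kcal/mol. For each solvent the two continuum models, the conductor-like one and SMD, give barriers within 0.5 kcal/mol of each other. The charges are IAO charges. As drawn, the labelled atoms are the ring atoms of the lactone, namely C1 with its methyl group, the ring oxygen O6, the carbonyl carbon C8, the methylene carbon C5, and the alkene carbons C2 and C7; at them C5-C8 and C1-O6 break, C5-C2, C7-C1 and O6-C8 rise to double bonds, and C2-C7 drops to a single bond. At the transition state the labelled atoms bear about as much charge, signs aside, as at the reactant end of the path. Take 100 steps computed alike whose labelled atoms bear about as much charge, signs aside, at the transition state: acetonitrile in the conductor-like model lowers the barrier in 46 of them, leaves it about the same in 36 and raises it in 18; this step is among the 46 with the lower barrier; in SMD acetonitrile lowers this step's barrier.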